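Seeing one chain fall into three small molecules, the forecaster thought at once of a costly fragmentation. The starting material is `C#[C:1][C:6](=O)[CH2:8][CH:3](CO)[NH2:4]`, an amino alcohol chain that ends in an alkynyl ketone. The products are `[H]/[N:4]=[CH:3]/CO`, `[CH2:8]=[C:6]=O` and `C#[CH:1]`. Read off the drawings, H4 leaves the amine nitrogen N4 and the new bond C1-H4 forms at the alkyne carbon. N4-H4 breaks, C3-C8 breaks and C6-C1 breaks. C3-N4 rises to a double bond and C8-C6 rises to a double bond. The six reacting atoms can be drawn as one ring, with H4 bridging N4 and C1.

The forecaster reasoned that three fragments from one molecule, one of them a cumulated carbonyl compound, should cost energy overall. It reasoned that a saddle point for such a climb should look like the products. The forecaster judged the amine to be a reluctant giver of its hydrogen, and it thought that the alkyne carbon would be a reluctant taker. It expected some relief from the ketone group, which should steady negative charge growing on C8, and it thought that C1 could carry some carbanion character. Even so, the forecaster argued that two strong single bonds would have to stretch a good way while the new bond to hydrogen was still weak, so it expected a barrier above what ring-shaped hydrogen shifts commonly ask. For the geometry, the forecaster pictured C6-C1 pulled out beyond an ordinary single bond. It expected H4 to sit about midway between N4 and C1, with N4-H4 stretched to suit.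

Now to what the calculation gives, beginning with the hydrogen. The amine bond starts as N4-H4 at 1.02 Å at the reactant end of the path. At the saddle point the calculation gives N4-H4 at 1.38 Å at the transition state and C1-H4 at 1.29 Å. On the bond from nitrogen to hydrogen: the forecast of 1.35 Å for N4-H4 came out 0.03 Å too short, which counts as a hit.

The bond between the ketone carbon and the alkyne comes next. The calculation gives C6-C1 at 1.47 Å at the reactant end of the path, and then C6-C1 at 1.92 Å at the transition state. On this length: the forecast of 2.05 Å for C6-C1 came out 0.13 Å too long, which counts as a hit. According to the calculation, C3-C8 at the transition state, 2.33 Å, is longer than C6-C1, 1.92 Å.

What moves as the molecule crosses the top? The saddle point has a single imaginary frequency of 1134i cm-1. According to the calculation, of the stretching of the four forming and breaking bonds in the imaginary mode, N4-H4 makes up 52%, and of the stretching of the four forming and breaking bonds in the imaginary mode, C1-H4 makes up 45%. As for the course of the event, the path has a single stage, and along the path N4-H4 and C1-H4 change together.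

How far have the bonds come at that point? A word on the bookkeeping: the charges are IAO charges and the bond orders are of Wiberg's kind, in the IAO basis, at B3LYP-D3(BJ)/def2-SVP. By this count, the four forming and breaking bonds have made 63% of their change in bond order on average at the transition state. The calculation also gives a synchronicity of 0.96 at the transition state. On where the saddle point lies: the blind forecast that the transition state would be late holds: the saddle point is late.

That leaves the energies. The convention is this: unless something else is named, an energy here is an electronic energy at ωB97M-V/def2-TZVP on geometries from B3LYP-D3(BJ)/def2-SVP in the gas phase, and a barrier is counted from the minimum at the reactant end of the path. From end to end the calculation gives a 40.8 kcal/mol reaction energy in electronic energy between the minima at the two ends of the path at ωB97M-V/def2-TZVP//B3LYP-D3(BJ)/def2-SVP in the gas phase. The cheapest treatment gives a barrier of 77.5 kcal/mol in electronic energy above the minimum at the reactant end of the path at B3LYP-D3(BJ)/def2-SVP in the gas phase. A second functional gives a barrier of 84.3 kcal/mol in electronic energy above the minimum at the reactant end of the path at M06-2X/def2-TZVP//B3LYP-D3(BJ)/def2-SVP in the gas phase. The reference treatment gives a barrier of 85.2 kcal/mol in electronic energy above the minimum at the reactant end of the path at ωB97M-V/def2-TZVP//B3LYP-D3(BJ)/def2-SVP in the gas phase. On the height of the climb: the blind forecast of 56.0 kcal/mol for the barrier in electronic energy above the minimum at the reactant end of the path at ωB97M-V/def2-TZVP//B3LYP-D3(BJ)/def2-SVP in the gas phase came out 29.2 kcal/mol too low.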